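What does the step `C[C@@:3]1([CH:6]=O)[CH:8]=[CH:2][CH:5]=[C:9]1C(F)F>>C[C:3]1=[CH:8][CH:2]=[CH:5][C@:9]1(C(F)F)[CH:6]=O` cost, and what does its transition state look like?

The forecaster judged the formyl group a very good group to send around this ring. Let us read the drawing with that in mind. In the reactant, C3 is the saturated ring carbon: it carries the methyl group and the formyl carbon C6. The rest of the five-membered ring is a diene, with C8 double-bonded to C2 and C5 double-bonded to C9. C9 carries the difluoromethyl group, and C3 and C9 are neighbours in the ring. In the product C6 sits on C9, so C6-C9 forms and C6-C3 breaks. C3-C8 rises to a double bond, C5-C2 rises to a double bond, C2-C8 drops to a single bond and C9-C5 drops to a single bond.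

The step drawn here, read from left to right, is a [1,5]-sigmatropic shift of an acyl group around a cyclopentadiene ring.

How high should the barrier be? The forecaster reasoned that the carbonyl carbon could hold partial bonds to both C3 and C9. It reasoned that the carbon-oxygen π system should accept electron density from the diene. The transition state should then gain far more stabilisation than a simple alkyl group would get. The barrier was expected to lie well below what a methyl group would need.

What about the shape at the top? C6 was expected to bridge C3 and C9 through two partial bonds. The forecaster judged the methyl group on C3 a weak donor and the difluoromethyl group on C9 inductively withdrawing. That should leave the forming bond a little longer than the breaking one. The forecaster argued that the balance between a breaking and a forming bond of one type should keep the transition state midway. The forecaster concluded that C6-C3 would be a little shorter than C6-C9 at a central transition state.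

Now let us turn to the calculation. Unless something else is named, an energy here is a free energy (harmonic, 1 atm) at ωB97M-V/def2-TZVP on geometries from B3LYP-D3(BJ)/def2-SVP in the gas phase, and a barrier is counted from the reactant at its lowest located minimum. The path comes first: the path has a single stage, with a single imaginary frequency of 436i cm-1 at its saddle point. The climb to that saddle point comes out as a barrier in free energy (harmonic, 1 atm) above the reactant at its lowest located minimum at ωB97M-V/def2-TZVP//B3LYP-D3(BJ)/def2-SVP in the gas phase that comes to 14.1 kcal/mol. The blind forecast of 22.0 kcal/mol for the barrier in free energy (harmonic, 1 atm) above the reactant at its lowest located minimum at ωB97M-V/def2-TZVP//B3LYP-D3(BJ)/def2-SVP in the gas phase was 7.9 kcal/mol too high. For the full step, the calculation arrives at a reaction energy in free energy (harmonic, 1 atm) between the separate, relaxed molecules of the two sides at ωB97M-V/def2-TZVP//B3LYP-D3(BJ)/def2-SVP in the gas phase that comes to -0.6 kcal/mol.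

And the distances at the saddle point? The new bond ends at C6-C9 at 1.55 Å at the product end of the path, and the optimised structure of the saddle point has C6-C9 at 1.86 Å at the transition state. The forecast of 2.15 Å for C6-C9 was 0.29 Å too long. On the other side of C6, the path starts from C6-C3 at 1.55 Å at the reactant end of the path and reaches C6-C3 at 1.86 Å at the transition state. The forecast of 2.05 Å for C6-C3 was 0.19 Å too long. Set side by side, C6-C9 at the transition state, 1.86 Å, and C6-C3, 1.86 Å, are about the same.

How far has each bond come by then? By bond order is meant the Wiberg bond order in the IAO basis, by charge the IAO charge, at B3LYP-D3(BJ)/def2-SVP. At C6 the saddle point shows a C6-C9 bond order of 0.45 at the transition state and a C6-C3 bond order of 0.45. Around the ring, the two bonds drawn to become double show a C3-C8 bond order of 1.29 and a C5-C2 bond order of 1.44. The two drawn to become single show a C9-C5 bond order of 1.28 and a C2-C8 bond order of 1.43. C6-C9 has made 47% of its change in bond order, and C6-C3 has made 53% of its change in bond order. The two forming and breaking bonds have made 50% of their change in bond order on average, and the structure has a synchronicity of 0.94 at the transition state. Of the stretching of the two forming and breaking bonds in the imaginary mode, C6-C9 makes up 48%. Of the stretching of the two forming and breaking bonds in the imaginary mode, C6-C3 makes up 52%.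

Where does that leave the look of the transition state? The blind forecast that the transition state would be central holds: this is a central transition state.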